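Two bonds have to be made in `COC(=O)[N-:7][N+:8](C)=[CH2:4].O=C[CH:2]=[CH2:9]>>COC(=O)[N:7]1[N:8](C)[CH2:4][C@H:2](C=O)[CH2:9]1`, C4-C2 and N7-C9, and the two double bonds at stake are C4-N8 and C2-C9. The step drawn here, read from left to right, is a 1,3-dipolar cycloaddition of an azomethine imine to an alkene.

The azomethine imine is neutral overall and carries two opposite formal charges on adjacent nitrogen atoms. N7 bears the negative charge and a methoxycarbonyl group, attached through its carbonyl carbon. N8 bears the positive charge, a methyl group and a double bond to C4, a methylene carbon with two hydrogens. The chain C4, N8, N7 thus has its ends at C4 and N7, with N8 in the middle.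

The alkene is acrolein, a three-carbon aldehyde. Its double bond joins C2 and C9. C2 carries one hydrogen and the formyl group, and C9 is a terminal methylene carbon with two hydrogens. The formyl carbon and its oxygen stand outside the bonds that change.

The pairing is carbon to carbon at one end of the chain and nitrogen to carbon at the other: C4 meets C2, the carbon with the formyl group, and N7 meets C9, the terminal carbon. No bond is lost outright. C4-N8 drops to a single bond, and C2-C9 drops to a single bond.

The product is an uncharged five-membered ring, closed by the two new bonds, with its two nitrogen atoms side by side. N7 now bears the methoxycarbonyl group and two ring neighbours, N8 the methyl group and two ring neighbours, and C2 is drawn as a stereocentre carrying the formyl group.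

Barriers from the complex of the two partners, in electronic energy, in the gas phase, on geometries optimised at B3LYP-D3(BJ)/def2-SVP. This step's numbers are for its exo transition state. The barriers here count from the complex to which the two molecules first bind: at B3LYP-D3(BJ)/def2-SVP it lies 8.3 kcal/mol below them, and from them the barrier would read -4.2 kcal/mol, a negative number. One caution: in a basis of this size each partner borrows the other's basis functions once the two are close, which lowers the complex and the transition state by a few kcal/mol against the separated molecules (basis-set superposition). From B3LYP-D3(BJ)/def2-SVP to B3LYP-D3(BJ)/def2-TZVP this step's barrier goes from 4.1 kcal/mol to 6.4 kcal/mol: by +2.3 kcal/mol. That move has a median of +2.3 kcal/mol in its class (133 steps computed alike) and runs from +1.6 kcal/mol to +2.9 kcal/mol in eight of ten: this step lies inside that span. A next step of this class computed alike: its barrier at B3LYP-D3(BJ)/def2-SVP plus the class's median, give or take 0.7 kcal/mol, is what to expect at B3LYP-D3(BJ)/def2-TZVP: it held in eight of ten or more of these steps. For this step the sum is 6.4 kcal/mol and the barrier at B3LYP-D3(BJ)/def2-TZVP 6.4 kcal/mol: 0.0 kcal/mol apart, within the allowance; taken as it is, the barrier at B3LYP-D3(BJ)/def2-SVP misses that at B3LYP-D3(BJ)/def2-TZVP by 2.3 kcal/mol; this step is one of the 133 steps counted.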